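`CC(=O)N(C)c1ccccc1[C:1]1=[CH:2][C:5](=[O:6])[C:7](=[O:9])[O:4]1`

Two bonds have to break, O4-C7 and C7-C5, in the reaction `CC(=O)N(C)c1ccccc1[C:1]1=[CH:2][C:5](=[O:6])[C:7](=[O:9])[O:4]1>>CC(=O)N(C)c1ccccc1[C:1]([CH:2]=[C:5]=[O:6])=[O:4].[C-:7]#[O+:9]`.

As drawn, from left to right, this step is a loss of carbon monoxide from a furan-2,3-dione to an alpha-oxoketene.

What is the molecule on the left? It is a five-membered ring of four carbons and one oxygen, running C1, C2, C5, C7, O4 and back to C1. C1 and C2 share the ring's carbon-carbon double bond. C5 is a ketone carbon bearing O6, and C7 is the carbonyl carbon of the ring's ester link to O4, bearing O9. The two carbonyl groups stand on neighbouring ring atoms.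

What sits at the reacting atoms? C1 carries a benzene ring, and the ring position next to that attachment holds an N-methylacetamido group. C2 carries one hydrogen.

What stands on the right? There are two molecules: an open-chain ketene bearing the aryl ketone, and carbon monoxide, which consists of C7 and O9. In carbon monoxide C7-O9 is drawn as a triple bond, with a negative formal charge on C7 and a positive one on O9.

Which bonds are new on the product side? No new connection between atoms appears; the changes are in bond order along the chain. O4-C1 rises to a double bond, the ketone of the product. C2-C1 drops to a single bond. C5-C2 rises to a double bond, and C2, C5 and O6 make up the ketene end of the chain.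

Geometries, harmonic frequencies and energies are all computed at B3LYP-D3(BJ)/def2-SVP in the gas phase; both reaction energies are taken between the separate, relaxed molecules of the two sides, the reactant side's energy being taken off the product side's; the class is one in which one molecule becomes two.

The correction of this step is -4.5 kcal/mol: its reaction energy is 21.8 kcal/mol in electronic energy and 17.3 kcal/mol with zero-point energy.

Zero-point energy is what vibrations hold even at absolute zero; one molecule ends as two, so some vibrations have turned into free motion, and the product side holds less zero-point energy.

Class aside, over 8,144 computed steps in which one molecule becomes two, none larger than 24 non-hydrogen atoms, the corrections have their median at -3.8 kcal/mol; -5.0 kcal/mol to -2.4 kcal/mol holds four in five; for a step whose class is not counted, that gives: electronic reaction energy less 3.8 kcal/mol, margin 1.4 kcal/mol.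

The 350 steps counted for this class have their median correction at -4.3 kcal/mol, and four in five of the corrections lie between -4.5 kcal/mol and -3.9 kcal/mol; this step's own correction lies at the lower end of that range.

For a further step of the class: take 4.3 kcal/mol off its electronic reaction energy to obtain the one with zero-point energy; margin 0.4 kcal/mol, that range's farthest reach from its median; both margins are on the correction between the two kinds of energy, neither on the level's own error.

This step by the coarser rule: 18.0 kcal/mol, against 17.3 kcal/mol from the calculation, a gap of 0.7 kcal/mol, inside that rule's margin of 1.4 kcal/mol.

The class's rule on this step: 21.8 kcal/mol less 4.3 kcal/mol gives 17.5 kcal/mol, 0.2 kcal/mol from the computed 17.3 kcal/mol, inside the class's margin of 0.4 kcal/mol; of the two the class's rule lands nearer. This step's electronic reaction energy is better taken from ωB97M-V/def2-TZVP, which on the same geometries gives +13.4 kcal/mol.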